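In the structures of `C[Si](C)(C)[c:5]1o[cH:6][cH:3][cH:7]1.FC[CH:8]=[O:9]>>C[Si](C)(C)[C@@:5]12O[C@@H:6]([CH:3]=[CH:7]1)[O:9][C@@H:8]2CF`, a trimethylsilyl group sits on C5, and C5 and C6 are the two ring carbons bonded to the ring oxygen. C6 bears a hydrogen. On the aldehyde, C8 bears a hydrogen and a fluoromethyl group, and O9 is its carbonyl oxygen. Partner A is `C[Si](C)(C)[c:5]1[cH:7][cH:3][cH:6]o1`, which bears C3, C5, C6 and C7, and partner B is `[O:9]=[CH:8]CF`, which bears C8 and O9. The step drawn here, read from left to right, is a hetero-Diels-Alder reaction of a diene with a heterodienophile.

The drawing calls for two new bonds: C5-C8 forms and C6-O9 forms. C8-O9 drops to a single bond, C7-C3 rises to a double bond, and C5-C7 and C3-C6 drop to single bonds. Several questions are open. How long are the new bonds at the transition state? Does the end of the ring with the silyl group bond to the aldehyde to the same extent as the end with the hydrogen? Which partner gives up electrons? How high is the barrier, and where does the step end?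

The transition state is exo, and its reacting atoms form a ring of six atoms. The optimised saddle point has a single imaginary frequency of 506i cm-1 and lengths of 1.89 Å for C5-C8 and 1.97 Å for C6-O9 at the transition state. The product end of the path has a C5-C8 distance of 1.57 Å at the product end of the path and a C6-O9 distance of 1.45 Å. Charges are IAO charges and bond orders are Wiberg bond orders in the IAO basis, at B3LYP-D3(BJ)/def2-SVP. For the two new bonds at the saddle point, the bond order of C6-O9 at the transition state, 0.39, is smaller than that of C5-C8, 0.60. Measured against the product, C5-C8 has covered 63% of the way to its product bond order at the transition state, and C6-O9 has covered 43% of the way to its product bond order. Within the ring of partner A, the same structure has a C7-C3 bond order of 1.64, a C5-C7 bond order of 1.17 and a C3-C6 bond order of 1.22. The carbonyl group of partner B shows a C8-O9 bond order of 1.32. Taking the two new bonds as a pair, on average the two forming bonds stand at 53% of their change in bond order, and the transition state is central. Along the reaction coordinate, the path runs in one stage.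

The flow of electrons comes next: partner A has given up 0.30 e of charge at the transition state, and partner B has taken up 0.30 e of charge at the transition state. The carbonyl oxygen of partner B carries a charge of -0.37 e on O9 at the reactant end of the path and a charge of -0.49 e on O9 at the transition state.

The energies remain. Unless something else is named, barriers are counted from the separated molecules and given in electronic energy, in the gas phase, at ωB97M-V/def2-TZVP//B3LYP-D3(BJ)/def2-SVP. The calculation gives a 22.6 kcal/mol barrier above the separated molecules, in electronic energy at ωB97M-V/def2-TZVP//B3LYP-D3(BJ)/def2-SVP in the gas phase. The step ends with a reaction energy that comes to 0.7 kcal/mol between the separate, relaxed molecules of the two sides, in electronic energy at ωB97M-V/def2-TZVP//B3LYP-D3(BJ)/def2-SVP in the gas phase.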